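`C[Si](C)(C)[C@@H:1]1[C:9](=O)[CH:5]=[C:2]1c1ccncc1`

A trimethylsilyl group and a pyridine ring sit on C1 and C2, two neighbouring carbons of the small ring on the left of this reaction: `C[Si](C)(C)[C@@H:1]1[C:9](=O)[CH:5]=[C:2]1c1ccncc1>>C[Si](C)(C)/[CH:1]=[C:2](\c1ccncc1)[CH:5]=[C:9]=O`. The step drawn here, read from left to right, is an electrocyclic ring opening of a cyclobutenone to a vinylketene.

The reactant, `C[Si](C)(C)[C@@H:1]1[C:9](=O)[CH:5]=[C:2]1c1ccncc1`, has a four-membered carbon ring made up of C1, C9, C5 and C2. C9 is the ketone carbon, with its oxygen double-bonded outside the ring. C1, its neighbour, carries the silicon of the trimethylsilyl group and one hydrogen, and it is a stereocentre as drawn. C2 carries the pyridine ring, attached through the ring carbon opposite the nitrogen, and it shares the ring double bond with C5, which holds one hydrogen.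

The product, `C[Si](C)(C)/[CH:1]=[C:2](/[CH:5]=[C:9]=O)c1ccncc1`, is an open chain with its carbons in the order C1, C2, C5, C9, and the oxygen stays on C9 at the end of the chain. C9-C1 breaks, and the four-membered ring is gone with it. No bond appears between atoms that were unbonded on the reactant side. The remaining changes are changes of bond order: C2-C1 rises to a double bond, C5-C2 drops to a single bond, and C9-C5 rises to a double bond. C9 now has two double bonds, one to C5 and one to oxygen. C1 is an alkene carbon and no longer a stereocentre. The C2-C1 double bond is drawn with the silicon on the same side as the pyridine ring and across from C5.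

Only the level of the energy changes: the geometries are those of B3LYP-D3(BJ)/def2-SVP; all energies are electronic energies in the gas phase; reaction energies are differences between the reactant and the product, each at its lowest located minimum. At M06-2X/def2-TZVP this step's reaction energy is -0.5 kcal/mol; at ωB97M-V/def2-TZVP it is 1.2 kcal/mol; the shift is +1.7 kcal/mol; the reaction energy's sign turns between the two levels. Among the 919 steps counted for this class, shifts run from +2.0 kcal/mol to +3.1 kcal/mol in eight cases of ten, with a median of +2.5 kcal/mol; this step, one of those counted, lies under that span. On a further step of the class, the reaction energy at ωB97M-V/def2-TZVP is estimated as the one at M06-2X/def2-TZVP plus 2.5 kcal/mol; the margin is 0.6 kcal/mol, as far as that span reaches from the median; the margin is on the shift between the two levels alone, not on how accurate either level is. Applied to this step, the rule turns -0.5 kcal/mol into 2.0 kcal/mol (plus 2.5 kcal/mol); at ωB97M-V/def2-TZVP the calculation gives 1.2 kcal/mol, 0.8 kcal/mol away, outside the margin.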